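How high is the barrier of this step, and how close can somebody come who sees only the structures?

Let us begin with what the forecaster could see, and what not. The forecaster could see the structures and the bonds that change, and it could see no number from the calculation.

The step as drawn is `Cn1c(C[S@@+:3](c2ccc(F)cc2)[O-:5])c(C(=O)OC(C)(C)C)c2cc([O-])ccc21.[CH3:2][Br:6]>>Cn1c(C[S@@+:3](c2ccc(F)cc2)[O:5][CH3:2])c(C(=O)OC(C)(C)C)c2cc([O-])ccc21.[Br-:6]`.

As drawn, the step is a displacement of halide from an alkyl halide by an anion.

Read the left side patiently. In the substrate, S3 bears O5 and a fluorinated benzene ring. O5 has a formal negative charge and S3 a formal positive one. A second oxygen with a formal negative charge sits on another benzene ring, in a distant part of the molecule. The other reactant is bromomethane. O5-C2 forms and C2-Br6 breaks. In the product, O5 bears the methyl group, and bromide stands apart.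

Now the reasoning from the structures. The forecaster pictured O5 attacking C2 from behind, with bromide departing. The forecaster judged the main difficulty to be electrostatic. It argued that O5 should be only a moderate nucleophile. It thought the distant phenoxide oxygen should make O5 a somewhat better donor. It reasoned that only the developing charge on sulfur would stabilise the departing bromide.

The forecaster reasoned that separated charges on the product side would make the step uphill or only mildly favourable. The forecaster concluded that the transition state should be fairly late. It expected the carbon-bromine bond to be clearly stretched beyond its normal length. It expected the new oxygen-carbon bond to be somewhat longer than the finished one. The forecaster reasoned that an intrinsic electronic barrier and a bimolecular entropy penalty would add up to the barrier.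

Now for the calculation.

The structures and energies are those of OrbMol v2, a neural network potential.

Counting starts at the separated molecules, in gas-phase free energy (298 K, 1 atm, Grimme's treatment of low modes), save where noted.

For the step as drawn, the computation shows a barrier of 35.9 kcal/mol. The path began from one starting conformer.

The blind forecast of 30.0 kcal/mol for the barrier lies 5.9 kcal/mol under the calculated value.

Next, the shape of the saddle point. The optimised structure has O5-C2-Br6 at 176° at the saddle.

GFN2-xTB provided the Wiberg bond orders and the charges.

The bonds that form and break stand at a bond order of 0.44 for O5-C2 at the saddle point and a bond order of 0.46 for C2-Br6. The bond between sulfur and oxygen shows a bond order of 1.48 for S3-O5.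

Charge has moved between the two reactants as well: the substrate has given up charge at the saddle point, and the bromomethane has taken up charge at the transition state.

Now the lengths, one bond at a time. The bromomethane has C2-Br6 at 1.95 Å at the path's reactant end, and the saddle point has C2-Br6 of length 2.57 Å at the saddle.

The forecast of 2.50 Å for C2-Br6 is 0.07 Å shorter than the calculated value.

The other bond remains. The product has O5-C2 at 1.43 Å at the path's end, and the saddle point has O5-C2 measuring 1.84 Å in the transition structure.

The guess of 1.95 Å for O5-C2 is 0.11 Å longer than the calculated value. The potential was built to copy ωB97M-V/def2-TZVPD.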